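The bonds at issue in `C[C:9]#[N+:7][CH-:5][C:2](C(F)F)=[C:8](C)[CH3:1]>>C/[CH:9]=[N:7]/[CH:5]=[C:2](/C(F)F)[C:8](C)=[CH2:1]` are H1-C1, which breaks, and H1-C9, which forms. As drawn, from left to right, this step is a [1,6] shift of hydrogen from a methyl group, cis to the dipole on the far carbon of the vinyl group, to the nitrile carbon of a C-vinyl nitrile ylide, giving a 2-azatriene.

Reading the reactant along its chain, the nitrile carbon C9 carries a methyl group and is joined to N7, and N7 to C5. C5 is joined to C2, which carries the difluoromethyl group and is double-bonded to C8. C8 carries two methyl groups, and the carbon of one of them, C1, bears H1. The hydrogen is not the only thing that has to move, since the drawn product also redistributes the bonds of the chain. C1-C8 rises to a double bond. C2-C5 rises to a double bond. C8-C2 drops to a single bond, and N7-C9 drops from a triple to a double bond.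

This leaves several open questions. How long are the two bonds to H1 at the saddle point, and how far has each come? Where between reactant and product does that point lie? How high is it, and where does the step end?

The breaking bond starts with an H1-C1 distance of 1.11 Å at the reactant end of the path, and the forming bond ends with an H1-C9 distance of 1.11 Å at the product end of the path. Between these two ends, the optimised structure has 1.46 Å for H1-C9 and 1.29 Å for H1-C1 at the transition state.

For the bonding, charges are IAO charges and bond orders are Wiberg bond orders in the IAO basis, at B3LYP-D3(BJ)/def2-SVP. H1-C1 stands at 41% of its change in bond order at the transition state, and H1-C9 stands at 39% of its change in bond order. Is one of the two bonds further along? At the transition state, H1-C1 and H1-C9 are about equally far along, with a synchronicity of 0.98 at the transition state. On average the two forming and breaking bonds stand at 40% of their change in bond order at the transition state, and this is an early transition state.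

What of the chain at this point? On the side of the new double bonds the calculation has a bond order of 1.25 for C1-C8 at the transition state and a bond order of 1.28 for C2-C5. The chain also has a bond order of 1.46 for C8-C2 and a bond order of 1.41 for N7-C5.

What charge does the travelling hydrogen carry? The structures at the two points have H1 with a charge of 0.13 e at the reactant end of the path and H1 with a charge of 0.13 e at the transition state. As for the shape of the route, the path runs in one stage.

Now the energies. The setting, unless another is named: electronic energy, ωB97X-D/def2-TZVP//B3LYP-D3(BJ)/def2-SVP, the gas phase, with a barrier measured from the minimum at the reactant end of the path. The climb to the saddle point comes out as a barrier of 11.3 kcal/mol in electronic energy above the minimum at the reactant end of the path at ωB97X-D/def2-TZVP//B3LYP-D3(BJ)/def2-SVP in the gas phase. For the step as a whole, the calculation gives a -25.4 kcal/mol reaction energy in electronic energy between the minima at the two ends of the path at ωB97X-D/def2-TZVP//B3LYP-D3(BJ)/def2-SVP in the gas phase.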